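The question asks, for the step `CC/[CH:6]=[N+:3](/C)[CH2-:5].C/[CH:1]=[CH:8]/OC(F)(F)F>>CC[C@@H:6]1[N:3](C)[CH2:5][C@H:8](OC(F)(F)F)[C@H:1]1C`, how high the barrier is, how long the two forming bonds are at the transition state, and where on the path that transition state lies.

The forecaster could see the structures, the bonds that change, the level, the medium and what was asked, while every number of the calculation stayed out of its sight. The step drawn here, read from left to right, is a 1,3-dipolar cycloaddition of an azomethine ylide to an alkene. Partner A is `[CH2-:5]/[N+:3](C)=[CH:6]\CC`, which bears N3, C5 and C6, and partner B is `C/[CH:1]=[CH:8]/OC(F)(F)F`, which bears C1 and C8.

Read off the drawing, partner A has a methylene end at C5 and an ethyl-bearing carbon at C6, with N3 between them and a methyl group on N3. Partner B has a methyl group on C1 and the trifluoromethoxy group on C8, and a double bond joins C1 and C8. Two bonds form, C6-C1 and C5-C8. In the same step C6-N3 drops to a single bond and C1-C8 drops to a single bond. The product ring has five atoms: N3, C5, C8, C1 and C6.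

The forecaster reasoned that the trifluoromethyl group would blunt the donating power of the oxygen and leave a strong inductive pull on C8. It concluded that C8 would be the more electrophilic alkene carbon. The forecaster judged C5 to be the most nucleophilic end of partner A, and it reasoned that C5 would be the natural partner for C8. From this the forecaster expected C5-C8 to be the more advanced bond at the transition state. The forecaster expected C6-C1 to lag and stay long because two substituents meet there. The forecaster assumed that a barrier counted from the preformed complex would already have paid for the lost rotational and translational freedom. The forecaster concluded that the transition state would lie early because both forming bonds would be long and the ring would be unclosed. It expected that structure to stand closer to the reactant complex than to the product.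

The calculation locates a saddle point with a single imaginary frequency of 273i cm-1. The path runs in one stage. The optimised structure has C6-C1 measuring 2.45 Å at the transition state. The forecast of 2.48 Å for C6-C1 was 0.03 Å too long, which counts as a hit. On the methylene side the geometry shows C5-C8 measuring 2.48 Å. The forecast of 2.18 Å for C5-C8 was 0.30 Å too short.

How far have these bonds come? By bond order is meant the Wiberg bond order in the IAO basis, by charge the IAO charge, at B3LYP-D3(BJ)/def2-SVP. The forming bonds stand at a bond order of 0.25 for C6-C1 at the transition state and a bond order of 0.24 for C5-C8. Among the bonds already present, the structure has a bond order of 1.31 for C6-N3, a bond order of 1.63 for C1-C8 and a bond order of 1.34 for C5-N3. C6-C1 has covered 23% of the way to its product bond order, and C5-C8 has covered 22% of the way to its product bond order. The two forming bonds have made 23% of their change in bond order on average. The blind forecast that the transition state would be early holds: the transition state is early. C6-C1 and C5-C8 are about equally far along at the transition state, with a synchronicity of 0.97 at the transition state. Of the stretching of the two forming bonds in the imaginary mode, C6-C1 makes up 49%.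

The frontier orbitals of the separate partners come next. The gap from the HOMO of partner B to the LUMO of partner A at B3LYP-D3(BJ)/def2-SVP, 7.1 eV, is larger than the gap from the HOMO of partner A to the LUMO of partner B at B3LYP-D3(BJ)/def2-SVP, 4.2 eV. At the saddle point, partner A has given up 0.17 e of charge at the transition state, and partner B has taken up 0.17 e of charge at the transition state.

With the geometry and the orbitals in hand, the energetics remain. What follows is free energy (low modes after Grimme, 1 atm) at ωB97M-V/def2-TZVP on geometries from B3LYP-D3(BJ)/def2-SVP in the gas phase, with each barrier counted from the complex of the two partners, wherever nothing else is named. Distortion is the price on one side: the electronic distortion energy of partner A at B3LYP-D3(BJ)/def2-SVP in the gas phase, 7.4 kcal/mol, and that of partner B, 7.0 kcal/mol, are about the same. On the other side stands an electronic interaction energy of -16.5 kcal/mol between the two distorted partners at the transition state at B3LYP-D3(BJ)/def2-SVP in the gas phase. Over the whole step the calculation has a -60.6 kcal/mol reaction energy at ωB97M-V/def2-TZVP//B3LYP-D3(BJ)/def2-SVP in the gas phase, in free energy (low modes after Grimme, 1 atm), between the minima at the two ends of the path. The climb to the saddle point is the last question. One set of structures, the saddle point and the minima on both sides as optimised at B3LYP-D3(BJ)/def2-SVP, gives a barrier in free energy (low modes after Grimme, 1 atm) above the complex of the two partners in the gas phase of 6.5 kcal/mol at B3LYP-D3(BJ)/def2-SVP, 5.6 kcal/mol at M06-2X/6-31G(d), 8.1 kcal/mol at M06-2X/def2-TZVP, 5.2 kcal/mol at PBE0-D3(BJ)/def2-SVP and 7.8 kcal/mol at ωB97M-V/def2-TZVP. The blind forecast of 17.0 kcal/mol for the barrier in free energy (low modes after Grimme, 1 atm) above the complex of the two partners at ωB97M-V/def2-TZVP//B3LYP-D3(BJ)/def2-SVP in the gas phase was 9.2 kcal/mol too high.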